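How much bonding does the transition state of this step hold at its one reacting carbon, and what does that structure cost? The step as drawn is `C(CCCCC)/C=C/[C@@H]([C:9]([O-:5])=O)N.[CH2:2](c1ccc(F)cc1)[Br:6]>>[CH2:2](c1ccc(cc1)F)[O:5][C:9](=O)[C@@H](N)/C=C/CCCCCC.[Br-:6]`. The change drawn is a substitution of halide by a carboxylate.

One bond forms, O5-C2, and one breaks, C2-Br6. C2 is a methylene carbon on a benzene ring that carries a fluorine atom para to it. O5 is one of the two oxygens on C9 and bears the formal negative charge of the substrate. The carbon next to C9 holds the amino group and the alkene chain, and neither group is bonded to O5 or C2 as drawn. On the product side, C9 belongs to an ester group and the negative charge stands on the bromide.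

The open matters can be put plainly. How long are the two reacting bonds at the saddle point, and what bond orders do they have there? Which partner gives up charge?

Two reference lengths frame the geometry: C2-Br6 at 1.99 Å in the path's first minimum and O5-C2 at 1.45 Å at the path's end. The optimised saddle point has 2.07 Å for O5-C2 and 2.45 Å for C2-Br6 at the saddle point. The three reacting atoms stand with O5-C2-Br6 at 169° at the saddle.

What bonding do these lengths stand for? On this question, Wiberg bond orders and charges are from GFN2-xTB. The saddle point carries a bond order of 0.28 for O5-C2 in the transition state and a bond order of 0.49 for C2-Br6. The carboxylate bond beside the reacting oxygen enters the account as well, with a bond order of 1.39 for C9-O5.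

As for the electrons, the substrate has given up charge at the transition state, and the fluorobenzyl bromide has taken up charge at the transition state.

There remains the cost of this structure. For that cost, gas-phase free energy (298 K, 1 atm, low modes treated after Grimme) is meant, measured from the two partners' complex, if nothing else is said. The source of both energies and geometries is OrbMol v2, a neural network potential. For the step as drawn, the computation returns a barrier of 11.7 kcal/mol. The path started from a single starting conformer. The potential was fitted to ωB97M-V with def2-TZVPD.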